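`Clc1ccccc1[C@@:1]12[CH:6]=[CH:3][C@@H:2]([CH:5]=[CH:7]1)[CH2:11][CH2:4]2`

One bridgehead of the reactant, C1, carries a chlorophenyl group, with the chlorine on the ring carbon next to the point of attachment; the other bridgehead, C2, carries a hydrogen. The step as drawn is `Clc1ccccc1[C@@:1]12[CH:6]=[CH:3][C@@H:2]([CH:5]=[CH:7]1)[CH2:11][CH2:4]2>>Clc1ccccc1-[c:1]1[cH:6][cH:3][cH:2][cH:5][cH:7]1.[CH2:11]=[CH2:4]`. As drawn, from left to right, this step is a retro-Diels-Alder loss of an alkene from a bicyclooctadiene to an arene.

Three bridges join C1 and C2. Two of them hold two carbons and one double bond each: C6 and C3 in one, C7 and C5 in the other, with C6 and C7 bonded to C1 and with C3 and C5 bonded to C2. The third bridge holds two methylene carbons, C4 on C1 and C11 on C2, joined by a single bond. Any two bridges make a ring of six atoms with the bridgeheads. C1 has four carbon neighbours and no hydrogen: C4, C6, C7 and a ring carbon of the chlorophenyl group. C2 has three carbon neighbours and its hydrogen. The alkene carbons C3, C5, C6 and C7 bear one hydrogen each, and C4 and C11 bear two each. The chlorophenyl ring carries no reacting atom, and none of its bonds is among those that change.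

Two bonds break, C1-C4 and C2-C11, and these are the two bonds that tie the methylene bridge to the bridgeheads. C11-C4 rises to a double bond, and this pair of carbons becomes ethene. The other six carbons of the former cage make up a new benzene ring: C1-C6, C1-C7, C3-C2 and C2-C5, single as drawn in the reactant, gain double-bond character, and C6-C3 and C5-C7 drop from double bonds to bonds of that ring. In it, C1 bears the chlorophenyl group and C2 its hydrogen.

In this class one molecule passes through the saddle point; level, geometries and harmonic frequencies: B3LYP-D3(BJ)/def2-SVP; an ideal gas, 298.15 K, 1 atm; barriers count from the reactant at its lowest located minimum. A Gibbs free energy of activation adds to the electronic barrier the changes in zero-point energy, thermal enthalpy and, times minus the temperature, entropy. A correction of -3.5 kcal/mol leads from 29.0 kcal/mol in electronic energy to 25.5 kcal/mol in free energy. The entropy term alone comes to -1.3 kcal/mol: a single molecule keeps its translation and nearly all its rotation on the way to the saddle point. 113 reactions counted for the class: a median correction of -3.0 kcal/mol, four in five between -3.4 kcal/mol and -2.7 kcal/mol; here it lies under that range. What to try on a further reaction of the class: take off 3.0 kcal/mol, allow a margin of 0.4 kcal/mol; at least four cases in five stayed inside that. Here: 29.0 kcal/mol less 3.0 kcal/mol leaves 26.0 kcal/mol, against 25.5 kcal/mol computed: 0.5 kcal/mol apart, outside the margin.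

How often such an estimate holds was counted on some computed cases of the class; for further cases it may hold less often.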